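Take the two drawings and start with what sits where. The carbene is `[Cl:7][C:6][Cl:1]`: its carbon, C6, bears two chlorines and nothing else. The alkyne partners are `Fc1cccc([C:2]#[C:5]c2ccccc2)c1` and `Fc1c(F)c(F)c([C:2]#[C:5]c2ccccc2)c(F)c1F`. In both, the triple bond runs between C2 and C5, and C5 carries a plain phenyl ring. What differs? Only the ring on C2, a 3-fluorophenyl group in one member and a pentafluorophenyl group in the other. Where does that change sit relative to the reacting atoms? Directly on one of them. You can see that C6 must bond to both ends of the alkyne: C6-C2 forms, C6-C5 forms, and the triple bond between C2 and C5 becomes a double bond. The 3-fluorophenyl member ends as `Fc1cccc(C2=C(c3ccccc3)C2(Cl)Cl)c1`, the pentafluorophenyl member as `Fc1c(F)c(F)c(C2=C(c3ccccc3)C2(Cl)Cl)c(F)c1F`. Each product holds a three-membered ring.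

What should you expect before any energy is in hand? The forecaster pictured the carbene as an electrophile taking electrons from the filled pi system of the alkyne into the empty orbital on C6. The forecaster reasoned that anything pulling electron density from the triple bond would raise the barrier. The forecaster argued that one meta fluorine would act only mildly on the alkyne. The forecaster judged that the five fluorines of the pentafluorophenyl group would form a strong acceptor and make the triple bond a poorer partner for the carbene. The forecaster expected the 3-fluorophenyl alkyne to have the lower barrier and guessed a figure for the gap between the two members.

Now for the energies: barriers are counted from the separated molecules; unless something else is named they are given in electronic energy, in the gas phase, at ωB97M-V/def2-TZVP//B3LYP-D3(BJ)/def2-SVP. On the ordering of the two members, the blind forecast that the 3-fluorophenyl member would have the lower barrier holds: the barrier in electronic energy above the separated molecules at ωB97M-V/def2-TZVP//B3LYP-D3(BJ)/def2-SVP in the gas phase for the pentafluorophenyl member, -0.4 kcal/mol, is higher than that for the 3-fluorophenyl member, -1.9 kcal/mol. The blind forecast of 1.5 kcal/mol for the gap by which the 3-fluorophenyl member would lie below the other, both barriers taken in electronic energy above the separated molecules at ωB97M-V/def2-TZVP//B3LYP-D3(BJ)/def2-SVP in the gas phase, came out exactly right, which counts as a hit. Across the swap on C2, the barrier in electronic energy above the separated molecules at ωB97M-V/def2-TZVP//B3LYP-D3(BJ)/def2-SVP in the gas phase of the 3-fluorophenyl member lies 1.5 kcal/mol below that of the pentafluorophenyl member.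

Now open up each transition state and keep both members beside you. Which bond do you ask about? Start with C6-C2, the new bond at the atom that carries the changed ring. Then take C6-C5, the new bond at the atom with the phenyl ring, and then the charges on the reacting atoms. For these questions, charges are IAO charges and bond orders are Wiberg bond orders in the IAO basis, at B3LYP-D3(BJ)/def2-SVP. The transition state is early in both members. Bond by bond and atom by atom, the two members are about the same in the share of its change in bond order that C6-C2 has made, the share of its change in bond order that C6-C5 has made, the charge on C6 and the charge on C2, all at the transition state.

What of C5, the atom that carries the phenyl ring in both members? The calculation has a charge of 0.02 e on C5 at the transition state of the 3-fluorophenyl member, beside a charge of 0.04 e on C5 at the transition state of the pentafluorophenyl member.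

Where does the step end? The reaction energy in electronic energy between the separate, relaxed molecules of the two sides at ωB97M-V/def2-TZVP//B3LYP-D3(BJ)/def2-SVP in the gas phase for the pentafluorophenyl member, -69.9 kcal/mol, and that for the 3-fluorophenyl member, -70.6 kcal/mol, are about the same.

And what do the barriers look like at the level of the geometries? The barrier in electronic energy above the separated molecules at B3LYP-D3(BJ)/def2-SVP in the gas phase for the pentafluorophenyl member, -5.3 kcal/mol, is higher than that for the 3-fluorophenyl member, -6.4 kcal/mol.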